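The forecaster started from this drawing: `CCC/[C:1](C)=[S+:5]/[O-:3].FC(F)[C:9]#[CH:8]>>CCC[C@@:1]1(C)[S:5][O:3][C:9](C(F)F)=[CH:8]1`. The forecaster thought of one move that would close a five-membered ring. As drawn, from left to right, this step is a 1,3-dipolar cycloaddition of a sulfine (a thiocarbonyl oxide) to an alkyne. Partner A is `CCC/[C:1](C)=[S+:5]/[O-:3]`, which bears C1, O3 and S5, and partner B is `[CH:8]#[C:9]C(F)F`, which bears C8 and C9.

I read the structures before anything else. C1 carries a methyl and a propyl group and stands double-bonded to S5. S5 has the formal positive charge and O3 the formal negative one. C8 is the terminal alkyne carbon. C9 bears the difluoromethyl group. Two bonds must form: C1-C8 and O3-C9. The product ring holds five atoms: C1, S5, O3, C9 and C8.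

I follow the forecaster now. It reasoned that C1 would be the nucleophilic end of the dipole. It reasoned that the difluoromethyl group would polarise the triple bond and make C8 the better acceptor. The forecaster expected C1-C8 to lead and O3-C9 to lag. The forecaster expected a carbon-carbon distance clearly shorter than the carbon-oxygen distance. The forecaster assumed that the two alkyl groups on C1 would cost energy as the alkyne came in. It expected the alkyne to pay as well by bending at both carbons. It judged that the polarised character would pull the transition state to a central position. The forecaster concluded with one barrier and two forming distances.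

Now I turn to the calculation. I begin with the shape of the path. The path runs in one stage. The saddle point has a single imaginary frequency of 435i cm-1.

I take the carbon-carbon bond next. The optimised structure has C1-C8 at 2.20 Å at the transition state. The forecast of 2.22 Å for C1-C8 was 0.02 Å too long, which counts as a hit. Now the carbon-oxygen bond. The same structure has O3-C9 at 2.18 Å. The forecast of 2.42 Å for O3-C9 was 0.24 Å too long. In the finished ring I note C1-C8 at 1.51 Å at the product end of the path and O3-C9 at 1.36 Å.

How far have the bonds come? I need a measure for that. Bond orders are Wiberg bond orders in the IAO basis and charges are IAO charges, at B3LYP-D3(BJ)/def2-SVP. The saddle point carries a C1-C8 bond order of 0.34 at the transition state and an O3-C9 bond order of 0.27. The other three ring bonds show a C1-S5 bond order of 1.29, a C8-C9 bond order of 2.49 and an S5-O3 bond order of 1.15. The two forming bonds have made 30% of their change in bond order on average. The blind forecast that the transition state would be central does not hold: this is an early transition state.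

I settle that and move to the orbitals of the two partners. Partner A has the HOMO of partner A at -6.3 eV at B3LYP-D3(BJ)/def2-SVP and the LUMO of partner A at -1.7 eV at B3LYP-D3(BJ)/def2-SVP. Partner B has the HOMO of partner B at -8.5 eV at B3LYP-D3(BJ)/def2-SVP and the LUMO of partner B at -0.1 eV at B3LYP-D3(BJ)/def2-SVP. The gap from the HOMO of partner A to the LUMO of partner B at B3LYP-D3(BJ)/def2-SVP, 6.2 eV, is smaller than the gap from the HOMO of partner B to the LUMO of partner A at B3LYP-D3(BJ)/def2-SVP, 6.8 eV.

Energies come next, and I fix the convention for them. The level is ωB97M-V/def2-TZVP//B3LYP-D3(BJ)/def2-SVP in the gas phase and the energies are given in free energy (harmonic, 1 M), unless something else is named; a barrier is counted from the complex of the two partners. What does the meeting of the partners cost? The electronic distortion energy of partner B at B3LYP-D3(BJ)/def2-SVP in the gas phase, 9.2 kcal/mol, is smaller than that of partner A, 17.3 kcal/mol. The contact of the two brings an electronic interaction energy of -14.3 kcal/mol between the two distorted partners at the transition state at B3LYP-D3(BJ)/def2-SVP in the gas phase.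

The two ends of the path are next. The step comes with a -39.3 kcal/mol reaction energy in free energy (harmonic, 1 M) between the minima at the two ends of the path at ωB97M-V/def2-TZVP//B3LYP-D3(BJ)/def2-SVP in the gas phase.

The height of the saddle point is what remains. The barrier in free energy (harmonic, 1 M) above the complex of the two partners in the gas phase, always with the saddle point and the minima on both sides as optimised at B3LYP-D3(BJ)/def2-SVP, comes to 25.1 kcal/mol at B3LYP-D3(BJ)/def2-SVP, 24.1 kcal/mol at B3LYP-D3(BJ)/6-31G(d), 27.5 kcal/mol at PBE0-D3(BJ)/def2-TZVP, 28.4 kcal/mol at ωB97X-D/def2-SVP and 30.6 kcal/mol at ωB97M-V/def2-TZVP. The blind forecast of 24.0 kcal/mol for the barrier in free energy (harmonic, 1 M) above the complex of the two partners at ωB97M-V/def2-TZVP//B3LYP-D3(BJ)/def2-SVP in the gas phase was 6.6 kcal/mol too low.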